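Start with the groups on and next to the reacting atoms, as you can read them from the drawing: two methyl groups, a furan ring, a hydrogen and a carbonyl oxygen. The reaction is `C[C:1]1=[C:8](C)[C@H:7](c2ccoc2)[C:9]1=O>>C[C:1](/[C:8](C)=[CH:7]\c1ccoc1)=[C:9]=O`. As drawn, from left to right, this step is an electrocyclic ring opening of a cyclobutenone to a vinylketene.

What exactly is the reactant? It is a four-membered ring of carbons, and you can walk round it in the order C1, C8, C7, C9. C1 carries a methyl group and is double-bonded to C8, which carries another methyl group. C7 is a stereocentre: it carries a hydrogen and the furan ring, and it is bonded to C8 and C9 by single bonds. The furan ring is joined to C7 through a carbon with one atom between it and the furan oxygen. C9 is the carbonyl carbon, bonded to C1, to C7 and to its oxygen.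

Which bond is lost? C9-C7 breaks, and that opens the ring. No new sigma bond appears anywhere in this step, so what becomes of the three ring bonds that remain? C9-C1 rises to a double bond, C8-C7 rises to a double bond, and C1-C8 drops to a single bond. And the substituents? Each methyl group stays on its carbon, and the furan ring stays on C7, with none of its bonds among those that change.

So what is new in the product, `C[C:1](=[C:9]=O)/[C:8](C)=[CH:7]\c1ccoc1`? It is an open chain with a ketene group at one end, where C9 bears double bonds to C1 and to its oxygen. It also has a new alkene, C8-C7, and C7 now bears the hydrogen and the furan ring as a vinylic carbon. As drawn, the furan ring and C1 stand on the same side of that double bond.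

B3LYP-D3(BJ)/def2-SVP for energies, geometries and harmonic frequencies alike, an ideal gas at 298.15 K and 1 atm; in this class one molecule passes through the saddle point, and barriers count from the minimum at the reactant end of the path. A Gibbs free energy of activation adds to the electronic barrier the changes in zero-point energy, thermal enthalpy and, times minus the temperature, entropy. A correction of -1.5 kcal/mol leads from 28.0 kcal/mol in electronic energy to 26.5 kcal/mol in free energy. Over 96 counted reactions of the class: a median of -1.4 kcal/mol, -2.0 kcal/mol to -1.0 kcal/mol for four in five; here it lies inside that range. For a further reaction of the class: its electronic barrier less 1.4 kcal/mol, margin 0.6 kcal/mol: enough in at least four of five counted reactions. 28.0 kcal/mol less 1.4 kcal/mol leaves 26.6 kcal/mol; computed: 26.5 kcal/mol; the gap, 0.1 kcal/mol, lies inside the margin.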